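How high is the barrier when an amide nitrogen carrying a heteroaromatic ring turns about its bond to the carbonyl carbon? The case discussed here is `c1cc2c(cc1)n[c:4]([NH:6][C:2](=[O:5])/[CH:1]=[CH:7]/c1ccc(cc1)C(C)(C)C)[nH:3]2`, a cinnamic amide built on a benzimidazole. Both geometries and energies were taken from OrbMol v2, which is a neural network potential. A tert-butyl group sits on a benzene ring, and across that ring the alkene C7-C1 leads to the carbonyl carbon C2, which holds O5 and N6. N6 carries H6 and C4, and C4 lies in the imidazole ring of the benzimidazole, between its nitrogens, one of which holds H3. No bond forms or breaks: this is a rotation around the bond from carbon to nitrogen in an N-aryl amide. The axis is C2-N6, with O5 and C1 on its carbon end and H6 and C4 on its nitrogen end.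

The drawing leaves several matters open. Which group faces O5 at each end of the turn? Does the axis bond stretch on the way up? Does N6 stay flat among its neighbours, or does it fold? Does H3 stay near O5 once the ring swings away? Does the neighbouring bond C1-C2 stay still while C2-N6 turns?

The three points of the path answer these in turn, with the shape first and the height last. C4 and H6 trade places: C4 is on the side of O5 at the outset, H6 at the finish. Read as angles, the torsion angle O5-C2-N6-C4 goes from about 0° at the outset to -62° at the top and to about -160° at the finish, and the torsion O5-C2-N6-H6 reads 67° at the top, against about 170° at the outset and about 10° at the finish. At the top C4 and H6 straddle the carbonyl plane and lean toward O5. C2-N6 passes from 1.37 Å at the outset to 1.45 Å at the top and to 1.39 Å at the finish. The sum of the three bond angles at N6 is 360° at the outset, about 340° at the top and 359° at the finish. The distance H3···O5 is 2.1 Å at the outset, 3.1 Å at the top and 4.1 Å at the finish. C1-C2 turns as well on the way. At the top the tilt about C1-C2, counted from flat, comes to about 5°; it is about 25° at the outset and about 40° at the finish. C2-C1 goes from 1.48 Å through 1.47 Å at the top to 1.48 Å.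

Barriers count from the first minimum, in gas-phase electronic energy. The path crosses a saddle point 16.5 kcal/mol above the start. The path began from a single initial conformer. The step ends 7.5 kcal/mol above its start. The potential imitates ωB97M-V in def2-TZVPD. The conformer at the end of the path faces a barrier of 9.0 kcal/mol for the way back. Only one of the two ways over the top was calculated.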